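`CC(=O)[C:1](C)=[N+:5]=[N-:2].N#C[C:6]#[C:8]C#N`

Let us start with the bonds. C1-C6 forms and N2-C8 forms, and these are the two new bonds between the partners. On the board we have `CC(=O)[C:1](C)=[N+:5]=[N-:2]` on the left and `N#C[C:6]#[C:8]C#N` beside it. C1 carries a methyl group and an acetyl group and is joined to N5, which bears the formal positive charge; N2, at the end, bears the negative one. C6 and C8 are the two carbons of the triple bond, each holding a cyano group.

Now we draw the product, `CC(=O)[C@:1]1(C)[N:5]=[N:2][C:8](C#N)=[C:6]1C#N`. C1 has four single bonds, so C1-N5 drops to a single bond. C6 and C8 keep a double bond between them, so C6-C8 drops to a double bond. N5 and N2 are drawn with a double bond on both sides of the arrow, and the formal charges are gone. The product ring, as drawn, has five members. At the saddle point the reacting atoms C1, N5, N2, C8 and C6 form a ring of five atoms, and the acetyl carbonyl group is s-cis to the reacting C1-N5 double bond.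

What do we want to know? How high does this saddle point stand, and what comes back once the ring is closed? And how does the answer depend on the level we ask? For the bookkeeping, energies are given in electronic energy at B3LYP-D3(BJ)/def2-SVP in the gas phase, unless something else is named, and a barrier is counted from the separated molecules. That is also the level that gave us every structure; the other levels are single points on those structures.

For the geometry's own level we write down a 10.0 kcal/mol barrier in electronic energy above the separated molecules at B3LYP-D3(BJ)/def2-SVP in the gas phase. Ring closure comes with a reaction energy in electronic energy between the separate, relaxed molecules of the two sides at B3LYP-D3(BJ)/def2-SVP in the gas phase that comes to -41.7 kcal/mol.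

Next we keep the basis set and change the functional, and the calculation gives an 8.5 kcal/mol barrier in electronic energy above the separated molecules at PBE0-D3(BJ)/def2-SVP//B3LYP-D3(BJ)/def2-SVP in the gas phase. As for the shift, going from B3LYP-D3(BJ)/def2-SVP to PBE0-D3(BJ)/def2-SVP//B3LYP-D3(BJ)/def2-SVP, in electronic energy in the gas phase, lowers the barrier, counted from the separated molecules, by 1.5 kcal/mol. For the closed ring we note a reaction energy in electronic energy between the separate, relaxed molecules of the two sides at PBE0-D3(BJ)/def2-SVP//B3LYP-D3(BJ)/def2-SVP in the gas phase that comes to -50.7 kcal/mol.

The third level brings an 11.6 kcal/mol barrier in electronic energy above the separated molecules at ωB97X-D/6-311+G(d,p)//B3LYP-D3(BJ)/def2-SVP in the gas phase. Beside it stands a reaction energy in electronic energy between the separate, relaxed molecules of the two sides at ωB97X-D/6-311+G(d,p)//B3LYP-D3(BJ)/def2-SVP in the gas phase that comes to -47.9 kcal/mol. Against our starting level, going from B3LYP-D3(BJ)/def2-SVP to ωB97X-D/6-311+G(d,p)//B3LYP-D3(BJ)/def2-SVP, in electronic energy in the gas phase, raises the barrier, counted from the separated molecules, by 1.7 kcal/mol.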